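I take the step as drawn: `C[C:9](=[O:8])[CH:10]=[C:5]=[O:2].CCOC(=O)[C:4]#[CH:7]>>CCOC(=O)[c:4]1[c:5](=[O:2])[cH:10][c:9](C)[o:8][cH:7]1`. The forecaster thought that the central ketene carbon C5 was the strongly electrophilic site and that O8 was a nucleophilic site with a lone pair.

The step drawn here, read from left to right, is a [4+2] cycloaddition of an alpha-oxoketene with an alkyne to a 4H-pyran-4-one.

Partner A is `C[C:9](=[O:8])[CH:10]=[C:5]=[O:2]`, which bears O2, C5, O8, C9 and C10, and partner B is `[CH:7]#[C:4]C(=O)OCC`, which bears C4 and C7. I read the atoms off one at a time. C9 carries a methyl group and a double bond to O8. C10 links C9 to C5. C5 holds O2. C4 and C7 share the triple bond. C4 carries the ester group. C7 carries a hydrogen. Two bonds form: O8-C7 and C5-C4. The product has a six-membered ring. I walk round it: C4, C5, C10, C9, O8, C7. In the drawing C9-C10 rises to a double bond. O8-C9 drops to a single bond, and so does C10-C5. C4-C7 drops from a triple bond to a double bond.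

Now I follow the forecaster again. The forecaster reasoned that the ester group on C4 would leave C7 open to attack by a nucleophile. It reasoned that C4 would be best placed to push electron density into C5. C5-C4 should then be a short contact at the saddle point. The forecaster pictured O8 coming in with its in-plane lone pair. It expected little geometric reorganization at that oxygen, and it expected O8-C7 to stay long. The forecaster judged the alkyne a poorer partner than a carbonyl, and it reasoned that the ester group would draw density from the triple bond. It concluded that a real barrier should remain. The forecaster expected a transition state of intermediate, central character overall.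

I turn to the calculation. The climb comes first. Barriers are counted from the separated molecules; unless something else is named they are given in enthalpy, in the gas phase, at ωB97M-V/def2-TZVP//B3LYP-D3(BJ)/def2-SVP. On the geometries optimised at B3LYP-D3(BJ)/def2-SVP, the saddle point's and those of the minima on both sides, the barrier in enthalpy above the separated molecules in the gas phase comes to 13.2 kcal/mol at B3LYP-D3(BJ)/def2-SVP, 18.9 kcal/mol at B3LYP/6-31G(d), 18.9 kcal/mol at M06-2X/6-31G(d), 18.8 kcal/mol at ωB97X-D/def2-SVP and 20.8 kcal/mol at ωB97M-V/def2-TZVP. The blind forecast of 23.0 kcal/mol for the barrier in enthalpy above the separated molecules at ωB97M-V/def2-TZVP//B3LYP-D3(BJ)/def2-SVP in the gas phase lies 2.2 kcal/mol over the calculated value.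

Then the far end of the step. The two sides stand apart by a reaction energy in enthalpy between the separate, relaxed molecules of the two sides at ωB97M-V/def2-TZVP//B3LYP-D3(BJ)/def2-SVP in the gas phase that comes to -55.6 kcal/mol.

Next I ask what the climb costs in shape. The 12.7 kcal/mol of electronic energy to distort partner A, the 9.8 kcal/mol of electronic energy to distort partner B and the electronic interaction energy of -9.9 kcal/mol between them add up to the barrier of 12.6 kcal/mol in electronic energy above the separated molecules at B3LYP-D3(BJ)/def2-SVP in the gas phase. The electronic distortion energy of partner B at B3LYP-D3(BJ)/def2-SVP in the gas phase, 9.8 kcal/mol, is smaller than that of partner A, 12.7 kcal/mol. I check the frontier orbitals as well. The gap from the HOMO of partner B to the LUMO of partner A at B3LYP-D3(BJ)/def2-SVP, 6.1 eV, is larger than the gap from the HOMO of partner A to the LUMO of partner B at B3LYP-D3(BJ)/def2-SVP, 5.7 eV. One more medium, and I am done with energies. Going from the gas phase to the SMD (solvation model based on density) continuum model of acetonitrile at B3LYP-D3(BJ)/def2-SVP, in electronic energy, raises the barrier, counted from the separated molecules, by 2.3 kcal/mol.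

On to the geometry. I take the oxygen contact. The optimised saddle point has O8-C7 at 2.07 Å at the transition state. The forecast of 2.50 Å for O8-C7 is 0.43 Å longer than the calculated value. I also note O8-C7 at 1.34 Å at the product end of the path.

Now the carbon contact. The same saddle point has C5-C4 at 2.29 Å at the transition state. The forecast of 2.05 Å for C5-C4 is 0.24 Å shorter than the calculated value. I note as well C5-C4 at 1.49 Å at the product end of the path.

Now the electrons. Bond orders are Wiberg bond orders in the IAO basis and charges are IAO charges, at B3LYP-D3(BJ)/def2-SVP. How far have the new bonds come? I read an O8-C7 bond order of 0.25 at the transition state and a C5-C4 bond order of 0.21. The frame of partner A carries a C9-C10 bond order of 1.21, an O8-C9 bond order of 1.60 and a C10-C5 bond order of 1.46. I put this in terms of progress. O8-C7 has made 22% of its change in bond order. C5-C4 has made 20% of its change in bond order. On average the two forming bonds stand at 21% of their change in bond order. The blind forecast that the transition state would be central does not hold: this is an early transition state.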